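Look at this drawing with me, and ask what sits on the atoms that react: `F[Si:7](F)(F)[CH2:3]/[CH:9]=[CH:1]/c1ccc(Br)cc1>>F[Si:7](F)(F)[C@H:1](c1ccc(Br)cc1)[CH:9]=[CH2:3]`. As drawn, from left to right, this step is a 1,3-silyl shift of an allylsilane.

What do you see on the left? A trifluorosilyl group, Si7 with its three fluorines, sits on C3, a methylene carbon. C3 is joined to C9, and C9 carries a double bond to C1, drawn trans. C1 bears one hydrogen and a para-bromophenyl group.

And on the right? You have an isomer of the reactant, with the trifluorosilyl group on C1. That carbon holds four different groups, counting the hydrogen, the bromophenyl ring, the silyl group and C9, so it is a stereocentre, drawn with one configuration. C3 ends the chain as a terminal methylene.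

Which bonds are new on the product side, and which are gone? Si7-C1 forms and Si7-C3 breaks, with Si7 passing from C3 to C1. C3-C9 rises to a double bond, and C9-C1 drops to a single bond.

The energies are electronic, in the gas phase; each reaction energy is taken between the reactant and the product, each at its lowest located minimum; both levels are run on one set of geometries, from B3LYP-D3(BJ)/def2-SVP. The reaction energy of this step is 8.5 kcal/mol at B3LYP/def2-SVP, 6.0 kcal/mol at B3LYP-D3(BJ)/def2-SVP: the reaction energy shifts by -2.5 kcal/mol. Within the class, over 227 counted steps, the same change of level shifts the reaction energy by -2.0 kcal/mol in the median, by -2.8 kcal/mol to -0.7 kcal/mol in eight of ten; this step, one of those counted, lies inside that span. With a further step of this class in hand, the reaction energy at B3LYP-D3(BJ)/def2-SVP is estimated as the one at B3LYP/def2-SVP less 2.0 kcal/mol, usually to within 1.3 kcal/mol, that span's farthest reach from its median; what the margin covers is the shift's spread among the counted steps, not the error of either level. For this step the rule yields 8.5 kcal/mol less 2.0 kcal/mol, that is 6.5 kcal/mol, against 6.0 kcal/mol at B3LYP-D3(BJ)/def2-SVP, 0.5 kcal/mol away, inside the margin.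

How often such an estimate holds was counted on some computed cases of the class; for further cases it may hold less often.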